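`C[Si](C)(C)C[C@H:5]([CH:2]=[CH2:9])[O:7][C:6]#[N:4]`

Notes to self on the allyl cyanate step. Bonds to track: N4-C9 forms, O7-C5 breaks. Those are the only two that are made or cut; everything else is a reshuffle of bond orders along the chain that links them.

The starting material is `C[Si](C)(C)C[C@H:5]([CH:2]=[CH2:9])[O:7][C:6]#[N:4]`. O7 sits on C5, which also carries the vinyl group (C2 and C9) and the methylene arm to the trimethylsilyl group. O7 holds the cyano carbon C6, and N4 is the free end of that unit. Counting N4, C6, O7, C5, C2, C9 gives the chain whose two ends have to meet. The product is `C[Si](C)(C)C/[CH:5]=[CH:2]\[CH2:9][N:4]=[C:6]=[O:7]`. Reading the two drawings side by side: C5-C2 rises to a double bond, C2-C9 drops to a single bond, C6-O7 rises to a double bond, and the N4-C6 triple bond is drawn as a double bond in the product. At the saddle point the reacting atoms form a ring of six atoms. The silyl arm is only a spectator on C5.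

The saddle point and both minima were optimised at B3LYP-D3(BJ)/def2-SVP; the other levels are single points on those geometries. Convention for the energies: what follows is electronic energy at B3LYP-D3(BJ)/def2-SVP in the gas phase wherever nothing else is named, with each barrier counted from the reactant at its lowest located minimum.

Open questions. How high is the barrier? What does each of the other levels do to that number?

Shifts, one level at a time. To start, in electronic energy in the gas phase, the change from B3LYP-D3(BJ)/def2-SVP to PBE0-D3(BJ)/def2-SVP//B3LYP-D3(BJ)/def2-SVP raises the barrier, counted from the reactant at its lowest located minimum, by 3.1 kcal/mol. Next, in electronic energy in the gas phase, the change from B3LYP-D3(BJ)/def2-SVP to M06-2X/6-31G(d)//B3LYP-D3(BJ)/def2-SVP raises the barrier, counted from the reactant at its lowest located minimum, by 8.4 kcal/mol. Then, in electronic energy in the gas phase, the change from B3LYP-D3(BJ)/def2-SVP to ωB97X-D/6-311+G(d,p)//B3LYP-D3(BJ)/def2-SVP raises the barrier, counted from the reactant at its lowest located minimum, by 3.5 kcal/mol.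

Now the barriers themselves. The geometry's own level yields an 11.9 kcal/mol barrier in electronic energy above the reactant at its lowest located minimum at B3LYP-D3(BJ)/def2-SVP in the gas phase. The next single point has a 15.1 kcal/mol barrier in electronic energy above the reactant at its lowest located minimum at PBE0-D3(BJ)/def2-SVP//B3LYP-D3(BJ)/def2-SVP in the gas phase. Then comes a 20.3 kcal/mol barrier in electronic energy above the reactant at its lowest located minimum at M06-2X/6-31G(d)//B3LYP-D3(BJ)/def2-SVP in the gas phase. The remaining entry is a 15.4 kcal/mol barrier in electronic energy above the reactant at its lowest located minimum at ωB97X-D/6-311+G(d,p)//B3LYP-D3(BJ)/def2-SVP in the gas phase.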